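Groups on the reacting atoms, read from `CC[C:3]1=[CH:4][CH:1]=[CH:6][C@@H:8]1[SiH:9](C)C>>CC[C@@:3]1([SiH:9](C)C)[CH:4]=[CH:1][CH:6]=[CH:8]1`: Si9 carries one hydrogen and two methyl groups and is bonded to the ring carbon C8; C8 bears one hydrogen as well; C3, the ring neighbour of C8, bears an ethyl group. As drawn, from left to right, this step is a [1,5]-sigmatropic shift of a silyl group around a cyclopentadiene ring. The reactant is a five-membered carbon ring with two double bonds and one saturated ring carbon. Going round the ring from C3, the atoms run C4, C1, C6, C8 and back to C3. The double bonds are C3-C4 and C1-C6, joined through the single bond C4-C1. C8 stands between C6 and C3 and is the saturated carbon. C4, C1 and C6 each bear one hydrogen and no other group. The silicon group changes carbon: Si9-C8 breaks and Si9-C3 forms, so one bond is lost and one is made. The ring stays whole, and the double bonds shift round it: C3-C4 drops to a single bond, C1-C6 drops to a single bond, C4-C1 rises to a double bond and C8-C6 rises to a double bond. Si9 keeps its hydrogen and both methyl groups, and the ethyl group stays on C3. The product `CC[C:3]1([SiH:9](C)C)[CH:4]=[CH:1][CH:6]=[CH:8]1` is again a cyclopentadiene, with C3 as its saturated ring carbon, now bearing the ethyl group and Si9 on one atom, and with C8 bearing its hydrogen alone. Both barriers are electronic energies in the gas phase, counted from the reactant at its lowest located minimum, on geometries from B3LYP-D3(BJ)/def2-SVP. The barrier of this step: 16.0 kcal/mol at B3LYP/def2-SVP; 15.5 kcal/mol at B3LYP-D3(BJ)/def2-SVP; the move, -0.5 kcal/mol. Eight of ten of the 212 steps of its class computed alike show a move between -1.1 kcal/mol and +0.4 kcal/mol, with a median of -0.4 kcal/mol: this step lies inside that span. A small median move, -0.4 kcal/mol: on a next step of this class computed alike allow for 0.8 kcal/mol around the barrier at B3LYP/def2-SVP with the median added: so near the sum came to the barrier at B3LYP-D3(BJ)/def2-SVP in eight of ten or more of these steps. For this step the sum is 15.6 kcal/mol and the barrier at B3LYP-D3(BJ)/def2-SVP 15.5 kcal/mol: 0.1 kcal/mol apart, within the allowance.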